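Note to self, start at the reactant end of the path, every bond as on the left of the arrow: `c1ccc(/[CH:6]=[CH:8]/[CH2:9][SiH3:5])cc1>>c1ccc([C@H:6]([SiH3:5])[CH:8]=[CH2:9])cc1`. Si5 is bonded to C9, C9 to C8 by a single bond, C8 to C6 by a double bond, and C6 carries the phenyl ring. The phenyl ring and C9 are drawn trans across that double bond. Si5 carries three hydrogens, C9 carries two, C8 carries one, and so does C6. As drawn, from left to right, this step is a 1,3-silyl shift of an allylsilane. On the right of the arrow Si5 is bonded to C6, and C6 now holds four different groups: hydrogen, silyl, phenyl and a vinyl group built from C8 and C9. C9 and C6 are the two ends of a three-carbon chain with C8 between them, and Si5 has gone from one end of it to the other. Reading the bonds off the two sides: Si5-C6 forms, Si5-C9 breaks, C8-C6 drops to a single bond and C9-C8 rises to a double bond. No hydrogen changes its carbon, the silyl group stays whole as drawn, and the six-membered phenyl ring is drawn alike on both sides.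

Conventions for all that comes next: the level is B3LYP-D3(BJ)/def2-SVP in the gas phase and the energies are given in electronic energy, unless something else is named; a barrier is counted from the minimum at the reactant end of the path. Bond orders are Wiberg bond orders in the IAO basis. The path has a single stage.

Look at Si5 and its distances to C6 and C9 in the calculation: at 24% of the stretch of the path in which the bonds change the electronic energy at B3LYP-D3(BJ)/def2-SVP in the gas phase is 35.1 kcal/mol above the minimum at the reactant end of the path, with Si5-C6 at 2.58 Å (bond order 0.07), Si5-C9 at 2.09 Å (0.65).

How high is the climb to the transition state? The calculation gives a barrier of 48.2 kcal/mol in electronic energy above the minimum at the reactant end of the path at B3LYP-D3(BJ)/def2-SVP in the gas phase. Beside it stands a barrier of 47.3 kcal/mol in electronic energy above the minimum at the reactant end of the path at ωB97M-V/def2-TZVP//B3LYP-D3(BJ)/def2-SVP in the gas phase.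

Where does the transition state lie on the path? The transition state comes at 53% of the stretch of the path in which the bonds change. And how far have the bond changes come there? Judged by how far the bond changes have come, the transition state is central.

Back to Si5 and the same two bonds, Si5-C6 and Si5-C9: at 53% of the stretch of the path in which the bonds change the electronic energy at B3LYP-D3(BJ)/def2-SVP in the gas phase is 48.2 kcal/mol above the minimum at the reactant end of the path, with Si5-C6 at 2.34 Å (bond order 0.24), Si5-C9 at 2.41 Å (0.21). The point at 53% of that stretch is not the path's end: its energy stands 41.8 kcal/mol above the minimum at the product end of the path. The step as a whole carries a reaction energy in electronic energy between the minima at the two ends of the path at B3LYP-D3(BJ)/def2-SVP in the gas phase that comes to 6.4 kcal/mol.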